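Next to the reacting atoms of `CC(C)[C-:10]([N+:9](C)=[CH2:2])[CH:8]=[C:1](C)[CH3:6]>>CC(C)/[C:10]([N:9](C)[CH3:2])=[CH:8]/[C:1](C)=[CH2:6]` stand methyl groups on both sides: the hydrogen H6 sits on the methyl carbon C6, whose neighbour C1 bears a second methyl group, and the other reacting atom, the methylene carbon C2, is bound to N9, which bears a methyl group of its own.

The step drawn here, read from left to right, is a [1,6] shift of hydrogen from a methyl group, cis to the dipole on the far carbon of the vinyl group, to the methylene end of a vinyl azomethine ylide, giving an N-methyl-1-aminodiene.

The reactant `[CH2:2]=[N+:9](C)[C-:10]([CH:8]=[C:1](C)[CH3:6])C(C)C` is an ylide: N9 carries the formal positive charge and is double-bonded to C2, while the adjacent C10 carries the formal negative charge and an isopropyl group. C10 is joined to C8, a carbon with one hydrogen, and C8 is double-bonded to C1. The product `[CH2:6]=[C:1](C)/[CH:8]=[C:10](/C(C)C)[N:9](C)[CH3:2]` has no formal charges: N9 is a neutral amine nitrogen with three single bonds, to C2, to C10 and to its methyl group. On the product side the bond H6-C2 is new, which turns C2 into a methyl carbon, and the bond H6-C6 is gone, which leaves C6 as a methylene carbon. N9-C2 drops to a single bond. C8-C10 rises to a double bond. C1-C8 drops to a single bond, and C6-C1 rises to a double bond.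

Both levels are run on one set of geometries, from B3LYP-D3(BJ)/def2-SVP; electronic energies in the gas phase are used throughout; reaction energies are differences between the reactant and the product, each at its lowest located minimum. The reaction energy of this step is -21.0 kcal/mol at B3LYP-D3(BJ)/def2-SVP, -24.9 kcal/mol at ωB97M-V/def2-TZVP; that is a shift of -3.9 kcal/mol. Within the class, over 127 counted steps, the same change of level shifts the reaction energy by -4.5 kcal/mol in the median, by -5.7 kcal/mol to -3.3 kcal/mol in eight of ten; this step is among those counted and lies inside that span. On a further step of the class, the reaction energy at ωB97M-V/def2-TZVP is estimated as the one at B3LYP-D3(BJ)/def2-SVP less 4.5 kcal/mol; 1.2 kcal/mol is the margin, that span's farthest reach from its median; the margin tells how well the one level can stand in for the other in this class, not how accurate either is. For this step the rule yields -21.0 kcal/mol less 4.5 kcal/mol, that is -25.5 kcal/mol, where ωB97M-V/def2-TZVP gives -24.9 kcal/mol, 0.6 kcal/mol away, inside the margin; the rule aside, 3.9 kcal/mol separates the value at B3LYP-D3(BJ)/def2-SVP from the value at ωB97M-V/def2-TZVP.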